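In `FC(F)(F)[C:1](=[CH2:3])[N-:5][N+:7]#[C:2]c1ccc(Br)cc1>>FC(F)(F)[C:1]1=[N:5][N:7]=[C:2](c2ccc(Br)cc2)[CH2:3]1` the bond to be made is C2-C3, between the carbon that carries the bromophenyl ring and the methylene end. C1-C3 drops to a single bond, N5-C1 rises to a double bond, and C2-N7 goes from triple to double as drawn. The product carries a five-membered ring with two adjacent nitrogens. As drawn, from left to right, this step is a 1,5-electrocyclisation of an N-vinyl nitrile imine.

How high is the barrier to closing C2-C3? Unless something else is named, barriers are counted from the reactant at its lowest located minimum and given in electronic energy, in the gas phase, at ωB97M-V/def2-TZVP//B3LYP-D3(BJ)/def2-SVP. The calculation finds a barrier that comes to 14.7 kcal/mol in electronic energy above the reactant at its lowest located minimum at ωB97M-V/def2-TZVP//B3LYP-D3(BJ)/def2-SVP in the gas phase.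

What becomes of that number once the bare electronic energy gives way to other kinds of energy? With the zero-point term included, the step has a barrier that comes to 14.0 kcal/mol in electronic energy with zero-point energy above the reactant at its lowest located minimum at ωB97M-V/def2-TZVP//B3LYP-D3(BJ)/def2-SVP in the gas phase. Enthalpy brings a barrier that comes to 13.4 kcal/mol in enthalpy above the reactant at its lowest located minimum at ωB97M-V/def2-TZVP//B3LYP-D3(BJ)/def2-SVP in the gas phase.

What does the free energy say? The free energy of activation is the difference in Gibbs free energy between the saddle point and the reactant. In the harmonic treatment the step has a barrier that comes to 15.4 kcal/mol in free energy (harmonic, 1 atm) above the reactant at its lowest located minimum at ωB97M-V/def2-TZVP//B3LYP-D3(BJ)/def2-SVP in the gas phase.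

What of the low modes? Their treatment brings a barrier that comes to 14.9 kcal/mol in free energy (low modes after Grimme, 1 atm) above the reactant at its lowest located minimum at ωB97M-V/def2-TZVP//B3LYP-D3(BJ)/def2-SVP in the gas phase.

And the standard state? With the other standard state the step carries a barrier that comes to 15.4 kcal/mol in free energy (harmonic, 1 M) above the reactant at its lowest located minimum at ωB97M-V/def2-TZVP//B3LYP-D3(BJ)/def2-SVP in the gas phase and a barrier that comes to 14.9 kcal/mol in free energy (low modes after Grimme, 1 M) above the reactant at its lowest located minimum at ωB97M-V/def2-TZVP//B3LYP-D3(BJ)/def2-SVP in the gas phase.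

What do other levels of theory make of the same geometries? On the geometries optimised at B3LYP-D3(BJ)/def2-SVP, the saddle point's and those of the minima on both sides, the barrier in electronic energy above the reactant at its lowest located minimum in the gas phase comes to 19.3 kcal/mol at B3LYP-D3(BJ)/def2-SVP, 18.4 kcal/mol at B3LYP/6-31G(d), 20.0 kcal/mol at M06-2X/def2-TZVP and 14.7 kcal/mol at ωB97M-V/def2-TZVP. Two of these can be set beside the geometry's own level. In electronic energy in the gas phase, the change from B3LYP-D3(BJ)/def2-SVP to B3LYP/6-31G(d)//B3LYP-D3(BJ)/def2-SVP moves the barrier, counted from the reactant at its lowest located minimum, by 0.9 kcal/mol: the two values count as about the same. Likewise, in electronic energy in the gas phase, the change from B3LYP-D3(BJ)/def2-SVP to M06-2X/def2-TZVP//B3LYP-D3(BJ)/def2-SVP moves the barrier, counted from the reactant at its lowest located minimum, by 0.7 kcal/mol: the two values count as about the same.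

What does a continuum solvent do to the barrier? For the first solvent, the barrier, counted from the reactant at its lowest located minimum, falls by 1.7 kcal/mol on the way from the gas phase into a conductor-like polarizable continuum model of acetonitrile, at B3LYP-D3(BJ)/def2-SVP, in electronic energy, and the barrier, counted from the reactant at its lowest located minimum, falls by 1.4 kcal/mol on the way from the gas phase into the SMD (solvation model based on density) continuum model of acetonitrile, at B3LYP-D3(BJ)/def2-SVP, in electronic energy. For the second solvent, the barrier, counted from the reactant at its lowest located minimum, moves by 0.9 kcal/mol on the way from the gas phase into a conductor-like polarizable continuum model of toluene, at B3LYP-D3(BJ)/def2-SVP, in electronic energy: the two values count as about the same, and the barrier, counted from the reactant at its lowest located minimum, moves by 0.2 kcal/mol on the way from the gas phase into the SMD (solvation model based on density) continuum model of toluene, at B3LYP-D3(BJ)/def2-SVP, in electronic energy: the two values count as about the same.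

Where does the step lead? The calculation assigns the step a -48.0 kcal/mol reaction energy in electronic energy between the minima at the two ends of the path at ωB97M-V/def2-TZVP//B3LYP-D3(BJ)/def2-SVP in the gas phase. The step shows a -36.9 kcal/mol reaction energy in electronic energy between the minima at the two ends of the path at B3LYP-D3(BJ)/def2-SVP in the gas phase.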